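A para-methoxyphenyl group and a methyl group stand at the two ends of the reacting chain of one molecule, and a methyl group and a hydrogen at the two ends of the triple bond of the other: `COc1ccc([C:4]#[N+:5][N-:8]C)cc1.C[C:3]#[CH:9]>>COc1ccc(-[c:4]2[n:5][n:8](C)[cH:9][c:3]2C)cc1`. As drawn, from left to right, this step is a 1,3-dipolar cycloaddition of a nitrile imine to an alkyne. In the nitrile imine `COc1ccc([C:4]#[N+:5][N-:8]C)cc1`, the reacting chain runs through C4, N5 and N8. C4 bears the para-methoxyphenyl group, joined through the ring position opposite the methoxy group, and is drawn with a triple bond to N5. N5 carries the formal positive charge and has no substituent. N8, joined to N5 by a single bond, carries the formal negative charge and bears the methyl group. The alkyne `C[C:3]#[CH:9]` is propyne, with a terminal triple bond between C3, which bears a methyl group, and C9, which bears a hydrogen. Two bonds form: C4-C3 joins the aryl-bearing carbon to the methyl-bearing alkyne carbon, and N8-C9 joins the methylated nitrogen to the alkyne carbon that bears hydrogen. The product `COc1ccc(-[c:4]2[n:5][n:8](C)[cH:9][c:3]2C)cc1` contains a new five-membered pyrazole ring made up of C4, N5, N8, C9 and C3. C4-N5 and C3-C9, each triple as drawn in the reactants, are now ring bonds, and the formal charges are gone.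
On geometries from B3LYP-D3(BJ)/def2-SVP throughout: electronic energies in the gas phase, with barriers from the complex of the two partners. 12.3 kcal/mol at B3LYP-D3(BJ)/def2-SVP, 13.7 kcal/mol at ωB97M-V/def2-TZVP: this step's barrier moves by +1.4 kcal/mol between the two. The median move among 121 steps of its class computed alike is +1.7 kcal/mol; between +0.7 kcal/mol and +2.5 kcal/mol fall eight of ten moves: this step lies inside that span. Take what B3LYP-D3(BJ)/def2-SVP gives for the barrier of a next step computed alike, add the class's median, and the result estimates the ωB97M-V/def2-TZVP barrier within an allowance of 1.0 kcal/mol: in eight of ten cases or more a counted step stayed within the allowance. Before anything is added, this step's two barriers stand 1.4 kcal/mol apart; the class's median added gives a sum of 14.0 kcal/mol, 0.3 kcal/mol away: within the allowance. This step belongs to the 121 steps counted.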